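Notes to self on the allyl aryl ether `[CH2:9]=[CH:12][CH2:10][O:8][c:4]1[cH:11][cH:5][cH:3]c(C=O)[cH:2]1`. As drawn, O8 sits on ring carbon C4 and carries the allyl chain C10, C12, C9. C4 has two ring neighbours, C2 and C11, and each bears a hydrogen. The formyl group hangs on the ring carbon beyond C2, away from the reacting atoms. In the product `[CH2:10]=[CH:12][CH2:9][C@@H:11]1[CH:5]=[CH:3]C(C=O)=[CH:2][C:4]1=[O:8]` the allyl chain is attached to C11 through C9. So C11-C9 forms and O8-C10 breaks. C4-O8 rises to a double bond, C10-C12 rises to a double bond, and C12-C9 drops to a single bond. The saddle point is a chair, with six of the labelled atoms in the ring.

The forecaster reasoned that an unstrained chair should cost only what it takes to loosen one sigma bond while the new one is partly made. It reasoned that the ring's loss of its aromatic stabilisation would already be felt in part at the saddle point. The forecaster thought the formyl group would push the barrier slightly up. For the reaction energy, the forecaster argued that the new carbonyl and the new carbon-carbon bond would not repay what the ring gives up, so that the dienone should lie above the ether.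

Convention for everything below: barriers are counted from the reactant at its lowest located minimum; unless something else is named they are given in electronic energy, in the gas phase, at ωB97M-V/def2-TZVP//B3LYP-D3(BJ)/def2-SVP. For this saddle point the calculation gives a 40.9 kcal/mol barrier in electronic energy above the reactant at its lowest located minimum at ωB97M-V/def2-TZVP//B3LYP-D3(BJ)/def2-SVP in the gas phase. On the height of the climb, the blind forecast of 33.0 kcal/mol for the barrier in electronic energy above the reactant at its lowest located minimum at ωB97M-V/def2-TZVP//B3LYP-D3(BJ)/def2-SVP in the gas phase lies 7.9 kcal/mol under the calculated value. The blind forecast of 8.0 kcal/mol for the reaction energy in electronic energy between the separate, relaxed molecules of the two sides at ωB97M-V/def2-TZVP//B3LYP-D3(BJ)/def2-SVP in the gas phase lies 2.9 kcal/mol under the calculated value.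

Now the same saddle point in other kinds of energy. With zero-point energy, going from electronic energy to electronic energy with zero-point energy at B3LYP-D3(BJ)/def2-SVP in the gas phase lowers the barrier, counted from the reactant at its lowest located minimum, by 1.5 kcal/mol. For enthalpy, going from electronic energy to enthalpy at B3LYP-D3(BJ)/def2-SVP in the gas phase lowers the barrier, counted from the reactant at its lowest located minimum, by 1.9 kcal/mol. The harmonic free energy comes out as a 40.5 kcal/mol barrier in free energy (harmonic, 1 atm) above the reactant at its lowest located minimum at ωB97M-V/def2-TZVP//B3LYP-D3(BJ)/def2-SVP in the gas phase. The Grimme treatment places each vibration's entropy between that of a harmonic oscillator and that of a free rotor, closer to the rotor the softer the vibration, while zero-point energy and enthalpy stay harmonic. Treated that way, the step has a 40.1 kcal/mol barrier in free energy (low modes after Grimme, 1 atm) above the reactant at its lowest located minimum at ωB97M-V/def2-TZVP//B3LYP-D3(BJ)/def2-SVP in the gas phase. Changing the standard state leaves a 40.1 kcal/mol barrier in free energy (low modes after Grimme, 1 M) above the reactant at its lowest located minimum at ωB97M-V/def2-TZVP//B3LYP-D3(BJ)/def2-SVP in the gas phase.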